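Groups at the reacting atoms, as drawn: `CO[C:6]1=[CH:5][C@@:11]2(C)[CH:8]=[CH:7][C@@H:10]1[C:4](=O)[O:2]2>>CO[c:6]1[cH:10][cH:7][cH:8][c:11](C)[cH:5]1.O=[C:4]=[O:2]`. As drawn, from left to right, this step is a retro-Diels-Alder loss of carbon dioxide from the bicyclic adduct of a 2-pyrone and an alkyne.

The reactant is a bicycle with two bridgehead carbons, C10 and C11, joined by three bridges. C11 carries a methyl group and the ring oxygen O2. C10 carries one hydrogen and the carbonyl carbon C4. C10 is also bonded to C6, which bears a methoxy group, and C6 shares a double bond with C5, a carbon with one hydrogen that links on to C11. The remaining bridge is C7 and C8, each with one hydrogen, joined by a double bond. Two bonds break: C10-C4 and C11-O2. C4-O2 rises to a double bond, and C4 leaves with its two oxygens as carbon dioxide. The six carbons C5, C6, C10, C7, C8 and C11 make up the benzene ring of the other product, in which C10-C7, C10-C6, C8-C11 and C11-C5 each gain double-bond character.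

Every barrier here is an electronic energy at B3LYP-D3(BJ)/def2-SVP; the structures are the gas-phase ones throughout, and a solvent model is laid on them in single-point calculations; the zero of every barrier is the reactant at its lowest located minimum. This step's barrier stands at 10.5 kcal/mol in the gas phase and at 7.8 kcal/mol in a conductor-like polarizable continuum model of acetonitrile: a change of -2.7 kcal/mol. Across the 367 steps counted in this class, the median shift of the barrier is -1.0 kcal/mol; eight of ten lie between -1.8 kcal/mol and -0.2 kcal/mol; this step, itself counted, lies below that span. Where a further step of this class comes in, the barrier in the conductor-like model of acetonitrile is estimated as the one in the gas phase less 1.0 kcal/mol; that estimate has a margin of 0.8 kcal/mol, the span's greatest distance from the median; the margin is on the shift alone, not on how true the continuum model is; more than half of the median shift is margin here (0.8 kcal/mol of 1.0 kcal/mol): the direction carries to a further step, the size much less so. This step's barrier by the rule is 10.5 kcal/mol less 1.0 kcal/mol, which is 9.5 kcal/mol; the barrier computed in the conductor-like model of acetonitrile is 7.8 kcal/mol; the gap, 1.7 kcal/mol, lies outside the margin; the barrier in the gas phase, left as it is, lies 2.7 kcal/mol from the value computed in the conductor-like model of acetonitrile.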